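Let's stand at the reactant end of the path and read what is drawn, atom by atom. Here is the whole step, with labels on the reacting atoms: `CCC[CH2:4][C:9][O:1]C>>CCC/[CH:4]=[CH:9]/[O:1]C`. Take the left side, `CCC[CH2:4][C:9][O:1]C`. Start from C9. You count two neighbours on it, C4 and O1, and you find no hydrogen on it at all. O1 carries a methyl group. C4 carries a propyl chain and two hydrogens, and one of these is named H4. Now take the right side, `CCC/[CH:4]=[CH:9]/[O:1]C`. The former H4 stands on C9 now. C4 keeps its propyl chain and one hydrogen, O1 stays on C9 with its methyl group, and a double bond joins C4 and C9.

As drawn, from left to right, this step is a 1,2-shift of hydrogen in a singlet carbene.

Compare the two sides and you can list what has to happen. H4 leaves C4 and ends up on C9. H4-C9 forms. H4-C4 breaks. C4-C9 rises to a double bond. So you have one hydrogen to follow and two carbons to watch it against.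

To follow it we need numbers, and two conventions come with them. What follows is electronic energy at B3LYP-D3(BJ)/def2-SVP in the gas phase wherever nothing else is named, with each barrier counted from the minimum at the reactant end of the path. The charges are IAO charges and the bond orders are of Wiberg's kind, in the IAO basis.

Put your eye on H4 and on its two carbons, C4 and C9. Where does H4 stand at our opening point on the path? At 4% of the stretch of the path in which the bonds change the electronic energy at B3LYP-D3(BJ)/def2-SVP in the gas phase is 4.6 kcal/mol above the minimum at the reactant end of the path, with H4-C9 at 1.85 Å (bond order 0.07), H4-C4 at 1.13 Å (0.86).

Keep the same two bonds in view, H4-C9 and H4-C4. And at the next point we visit? At 47% of that stretch the energy is 18.5 kcal/mol, with H4-C9 at 1.38 Å (bond order 0.34), H4-C4 at 1.26 Å (0.57).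

The point at 47% of that stretch is not the path's end: its energy stands 69.6 kcal/mol above the minimum at the product end of the path. The step as drawn has a reaction energy of -51.1 kcal/mol in electronic energy between the minima at the two ends of the path at B3LYP-D3(BJ)/def2-SVP in the gas phase.

Where does the transition state lie? The transition state comes at 57% of the stretch of the path in which the bonds change. And how high is it? The calculation gives a 20.1 kcal/mol barrier in electronic energy above the minimum at the reactant end of the path at B3LYP-D3(BJ)/def2-SVP in the gas phase, and beside it stands a 21.1 kcal/mol barrier in electronic energy above the minimum at the reactant end of the path at ωB97M-V/def2-TZVP//B3LYP-D3(BJ)/def2-SVP in the gas phase.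

How far have the bond changes come at that point? Judged by how far the bond changes have come at the transition state, 51% on average (under 40% early, over 60% late), the transition state is central; the per cent of the stretch says where it lies on the way, which is another measure. Along the path the bonds change in one stage.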